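What could the forecaster see, and what stayed hidden from it? It had the drawn structures and the bonds that change, and it had no computed number at all. The reaction is `FC(F)[C:8]1=[CH:9][C@H:3]([SiH3:1])[CH:7]=[CH:2]1>>FC(F)[C:8]1=[CH:2][C@@H:7]([SiH3:1])[CH:3]=[CH:9]1`. As drawn, from left to right, this step is a [1,5]-sigmatropic shift of a silyl group around a cyclopentadiene ring.

What can be read off the drawing alone? The ring is a five-membered carbon ring. Going around it one meets C8, C9, C3, C7 and C2. In the reactant, C3 carries the silyl group and C8 carries the difluoromethyl group, and the double bonds are C8-C9 and C7-C2. Si1-C3 breaks and Si1-C7 forms. C3-C9 rises to a double bond, and C2-C8 rises to a double bond. C7-C2 drops to a single bond, and C8-C9 drops to a single bond. Counted around the ring, the carbon bearing silicon stands one carbon away from C8 on both sides: C9 lies between C3 and C8 in the reactant, and C2 lies between C7 and C8 in the product. The two sides have the same constitution and differ in the stereodescriptor.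

What would somebody expect from this alone? The forecaster reasoned that a step joining two sides of identical constitution should be thermoneutral. It expected a central transition state with equal silicon-carbon distances, symmetric in C3 and C7. The forecaster pictured silicon bridging C3 and C7 in a three-centre arrangement, while the ring would carry a diffuse electron pair. It reasoned that the size and electropositive character of silicon should stabilise that bridge. The forecaster argued that the difluoromethyl group on C8 should stabilise charge spread over the ring and lower the barrier a little. For the geometry, the forecaster assumed that each partial bond would be stretched from an ordinary silicon-carbon single bond. It reasoned that the two distances should be equal by the symmetry of the degenerate shift. The forecaster guessed one figure for the barrier and one common figure for the two partial bonds.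

What has to be known next is whether the path has a saddle point at all. The optimised structure has a single imaginary frequency of 354i cm-1. And what are the distances around it? The path opens with Si1-C3 at 1.92 Å at the reactant end of the path. It then passes through a geometry with Si1-C3 at 2.16 Å at the transition state. The forecast of 2.20 Å for Si1-C3 was 0.04 Å too long, which counts as a hit. What of the forming bond? This geometry also carries Si1-C7 at 2.16 Å. The forecast of 2.20 Å for Si1-C7 was 0.04 Å too long, which counts as a hit. The path ends with Si1-C7 at 1.92 Å at the product end of the path.

Geometry says nothing yet about the cost of the passage, so the energy comes next. Barriers are counted from the reactant at its lowest located minimum; unless something else is named they are given in electronic energy, in the gas phase, at M06-2X/def2-TZVP//B3LYP-D3(BJ)/def2-SVP. How do the two ends compare? The calculation returns a reaction energy of 0.0 kcal/mol in electronic energy between the separate, relaxed molecules of the two sides at M06-2X/def2-TZVP//B3LYP-D3(BJ)/def2-SVP in the gas phase. And how high is the pass between them? The computed path has a barrier in electronic energy above the reactant at its lowest located minimum at M06-2X/def2-TZVP//B3LYP-D3(BJ)/def2-SVP in the gas phase that comes to 11.5 kcal/mol. The blind forecast of 13.0 kcal/mol for the barrier in electronic energy above the reactant at its lowest located minimum at M06-2X/def2-TZVP//B3LYP-D3(BJ)/def2-SVP in the gas phase was 1.5 kcal/mol too high, which counts as a hit.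

How much bonding is present at the saddle point? By bond order is meant the Wiberg bond order in the IAO basis, by charge the IAO charge, at B3LYP-D3(BJ)/def2-SVP. The two silicon contacts show an Si1-C3 bond order of 0.42 at the transition state and an Si1-C7 bond order of 0.42. One pair of ring bonds has a C3-C9 bond order of 1.35 and a C7-C2 bond order of 1.35. The other pair has a C2-C8 bond order of 1.41 and a C8-C9 bond order of 1.41.

And the atoms themselves? The migrating atom goes from Si1 with a charge of 0.65 e at the reactant end of the path to Si1 with a charge of 0.69 e at the transition state. The departing carbon goes from C3 with a charge of -0.35 e at the reactant end of the path to C3 with a charge of -0.24 e at the transition state. The receiving carbon goes from C7 with a charge of -0.15 e at the reactant end of the path to C7 with a charge of -0.24 e at the transition state.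

What does the motion across the saddle consist of? Si1-C3 makes up 50% of the stretching of the two forming and breaking bonds in the imaginary mode, and Si1-C7 makes up 50% of the stretching of the two forming and breaking bonds in the imaginary mode. Along the path the bonds change in one stage. Where, then, does the saddle point stand between the two ends? Si1-C3 has covered 50% of the way to its product bond order at the transition state, and Si1-C7 has covered 50% of the way to its product bond order. On average the two forming and breaking bonds stand at 50% of their change in bond order, with a synchronicity of 1.00 at the transition state. The blind forecast that the transition state would be central holds: the saddle point is central.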